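At the reactant end of the path stands `CC(=O)OC1=COC1(C)C`, a four-membered ring with one oxygen and three carbons. The reaction as drawn, with labels on the reacting atoms, is `CC(=O)O[C:3]1=[CH:6][O:1][C:5]1(C)C>>CC(=O)O[C:3]([CH:6]=[O:1])=[C:5](C)C`. Going round the ring of the reactant, O1 is bonded to C5 and to C6. C6 carries a hydrogen and is double-bonded to C3. C3 carries the acetoxy group and is bonded to C5, and C5 carries two methyl groups. One molecule stands on each side of the arrow, and both hold the same atoms.

The step drawn here, read from left to right, is a four-electron ring opening of a 2H-oxete.

One bond breaks as drawn, O1-C5. On the other side of the arrow stands `CC(=O)O[C:3]([CH:6]=[O:1])=[C:5](C)C`, an open chain in which C6 is an aldehyde carbon. O1-C6 rises to a double bond. C3-C5 rises to a double bond. C6-C3 drops to a single bond. These three atom pairs are joined on both sides of the arrow, and what differs between the two drawings is the order of their bonds. The acetoxy group stays on C3, the two methyl groups stay on C5, and the hydrogen stays on C6.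

The drawings give the connectivity at the two ends of the path. The energies and the positions along the path come from the calculation. Barriers are counted from the minimum at the reactant end of the path; unless something else is named they are given in electronic energy, in the gas phase, at B3LYP-D3(BJ)/def2-SVP. Bond orders are Wiberg bond orders in the IAO basis.

The bond to look at on the climb is O1-C5, the one that breaks. At 49% of the stretch of the path in which the bonds change the electronic energy at B3LYP-D3(BJ)/def2-SVP in the gas phase is 23.5 kcal/mol above the minimum at the reactant end of the path, with O1-C5 at 2.04 Å (bond order 0.49).

Where does the transition state lie? The transition state lies at 55% of the stretch of the path in which the bonds change.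

How high is the barrier? The climb comes out as a 23.7 kcal/mol barrier in electronic energy above the minimum at the reactant end of the path at B3LYP-D3(BJ)/def2-SVP in the gas phase, and as a 27.1 kcal/mol barrier in electronic energy above the minimum at the reactant end of the path at ωB97M-V/def2-TZVP//B3LYP-D3(BJ)/def2-SVP in the gas phase.

How far has the bond change come at the transition state? Judged by how far the bond change has come at the transition state, 56% (under 40% early, over 60% late), the transition state is central; the per cent of the stretch says where it lies on the way, which is another measure.

The atoms to look at next are O1 and C5, the two ends of the breaking bond. At 75% of the stretch of the path in which the bonds change the electronic energy at B3LYP-D3(BJ)/def2-SVP in the gas phase is 20.5 kcal/mol above the minimum at the reactant end of the path, with O1-C5 at 2.26 Å (bond order 0.22).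

The point at 75% of that stretch is not the path's end: its energy stands 47.8 kcal/mol above the minimum at the product end of the path. The step has a reaction energy of -27.3 kcal/mol in electronic energy between the minima at the two ends of the path at B3LYP-D3(BJ)/def2-SVP in the gas phase.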